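`CCC(=O)[C@H:2]1[CH:9]=[CH:6][O:8]1`

A: Begin with what sits on the atoms that react. The reactant holds a four-membered ring of three carbons and one oxygen. C2 is the one saturated ring carbon. It carries a hydrogen and a propanoyl group, and the ketone carbonyl of that group stands directly on the ring.

B: And the other ring atoms?

A: C9 and C6 share the ring's double bond and carry one hydrogen each. O8 links C6 to C2. The oxygen therefore has one saturated carbon and one alkene carbon as neighbours, and the ketone group stands right next to it, on C2.

B: Write out the step.

A: As drawn it runs `CCC(=O)[C@H:2]1[CH:9]=[CH:6][O:8]1>>CCC(=O)/[CH:2]=[CH:9]/[CH:6]=[O:8]`.

A: As drawn, from left to right, this step is a four-electron ring opening of a 2H-oxete.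

B: Read the bonds off that for me.

A: O8-C2 breaks. O8-C6 rises to a double bond. C9-C2 rises to a double bond. C6-C9 drops to a single bond. The ring is gone on the right-hand side, and an open chain stands in its place, with the ketone group at one end of the new carbon-carbon double bond and an aldehyde group at the other end of the chain. The three carbons C2, C9 and C6 stay linked on both sides of the arrow, and the ketone group is drawn the same on both sides. The stereocentre at C2 of the reactant has no counterpart on the right, where C2 is an alkene carbon in a double bond drawn trans.

B: Then three things are open. How high is the barrier on the way from the ring to the chain? Where on the path does the transition state lie? And does the path stop anywhere on the way?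

A: Fix the terms for those. The level is B3LYP-D3(BJ)/def2-SVP in the gas phase and the energies are given in electronic energy, unless something else is named; a barrier is counted from the minimum at the reactant end of the path. The charges are IAO charges and the bond orders are of Wiberg's kind, in the IAO basis.

B: Go to the middle of the stretch and look at the one bond that breaks. Where do its two atoms stand there?

A: At 50% of the stretch of the path in which the bonds change the electronic energy at B3LYP-D3(BJ)/def2-SVP in the gas phase is 24.0 kcal/mol above the minimum at the reactant end of the path, with O8-C2 at 1.95 Å (bond order 0.57).

B: How high is the top of the path?

A: The calculation finds a barrier in electronic energy above the minimum at the reactant end of the path at B3LYP-D3(BJ)/def2-SVP in the gas phase that comes to 24.1 kcal/mol. Beside it stands a barrier in electronic energy above the minimum at the reactant end of the path at ωB97M-V/def2-TZVP//B3LYP-D3(BJ)/def2-SVP in the gas phase that comes to 28.2 kcal/mol.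

B: And where on the stretch does that top lie?

A: The transition state comes at 52% of the stretch of the path in which the bonds change. Judged by how far the bond changes have come, the transition state is central.

B: Where does the breaking bond reach the midpoint of its change?

A: O8-C2 is half changed at 55% of the stretch of the path in which the bonds change.

B: Is there an intermediate anywhere along the way?

A: The path runs in one stage.

B: Now the far side of the transition state. What do the energy and the breaking bond look like there?

A: At 73% of the stretch of the path in which the bonds change the electronic energy at B3LYP-D3(BJ)/def2-SVP in the gas phase is 19.4 kcal/mol above the minimum at the reactant end of the path, with O8-C2 at 2.11 Å (bond order 0.28). At 73% of that stretch the path is not yet at its end: the energy there lies 49.3 kcal/mol above the minimum at the product end of the path. The calculation gives a reaction energy of -29.9 kcal/mol in electronic energy between the minima at the two ends of the path at B3LYP-D3(BJ)/def2-SVP in the gas phase.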